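Which bonds have to be broken and which made, atom by atom, in `COC(=O)[C@:9]12[CH:11]=[CH:2][C@H:7]([CH2:1][CH2:8]1)[C:5](C#N)=[C:3]2C#N>>COC(=O)[c:9]1[cH:11][cH:2][cH:7][c:5](C#N)[c:3]1C#N.[CH2:1]=[CH2:8]`?

The step drawn here, read from left to right, is a retro-Diels-Alder loss of an alkene from a bicyclooctadiene to an arene.

Two bonds break, C9-C8 and C7-C1, and no new bond joins atoms that were apart in the reactant. Outside the ring that becomes aromatic, one further bond changes as drawn: C1-C8 rises to a double bond.

What does the reactant look like around these bonds? It is the bicyclic molecule `COC(=O)[C@:9]12[CH:11]=[CH:2][C@H:7]([CH2:1][CH2:8]1)[C:5](C#N)=[C:3]2C#N`, with C9 and C7 as its two bridgeheads. Three bridges of two carbons each link them. One bridge runs from C9 through C11 and C2 to C7, with a double bond between C11 and C2. A second runs from C9 through C3 and C5 to C7, with a double bond between C3 and C5. The third runs from C9 through C8 and C1 to C7 and holds only single bonds.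

What sits on these atoms? C9 carries the methyl ester group and has no hydrogen, while C7 carries one hydrogen. C3 and C5 each bear a cyano group. C11 and C2 bear one hydrogen each, and C8 and C1 are methylene carbons.

What comes out of the step? The third bridge leaves as ethene, `C=C`. The six carbons of the other two bridges and the bridgeheads make up the six-membered ring of `COC(=O)c1cccc(C#N)c1C#N`, whose ring bonds are all drawn alike.

A barrier is counted from the reactant at its lowest located minimum; every barrier here is an electronic energy at B3LYP-D3(BJ)/def2-SVP; nothing was optimised in a solvent model: the gas-phase geometries are kept, and the energy in such a model is computed on them as they are.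

From the gas phase to a conductor-like polarizable continuum model of toluene this step's barrier goes from 28.6 kcal/mol to 27.8 kcal/mol: the change of medium shifts the barrier by -0.8 kcal/mol.

Taking the 158 counted steps of the class together, the median of the shifts is -0.4 kcal/mol, and -0.6 kcal/mol to -0.1 kcal/mol is the span of eight in ten; this step, itself counted, lies below that span.

For a further step that belongs to this class, to get the barrier in the conductor-like model of toluene, take 0.4 kcal/mol off the one in the gas phase; the margin on that is 0.3 kcal/mol (so far does the span reach from its median); what the margin covers is the shift's spread among the counted steps, not a model's error; the margin of this class is larger than half of its median shift (0.3 kcal/mol against 0.4 kcal/mol): in eight of ten counted steps the barrier shifts the same way, by -0.6 kcal/mol at one end and -0.1 kcal/mol at the other.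

On the present step 28.6 kcal/mol less 0.4 kcal/mol comes out at 28.2 kcal/mol; the barrier computed in the conductor-like model of toluene is 27.8 kcal/mol, a distance of 0.4 kcal/mol, outside the margin; the barrier in the gas phase, left as it is, lies 0.8 kcal/mol from the value computed in the conductor-like model of toluene. B3LYP-D3(BJ)/def2-SVP puts this step's gas-phase barrier too low: on the same geometries ωB97M-V/def2-TZVP gives 35.6 kcal/mol.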